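How far along its path does the saddle point of this step lie, and does this step go with the others of its class?

Good question, and we can take it slowly, starting from the reaction as drawn, `C[C@@H]1[C@@H](C(=O)N(C)C)[C@H:3]2[N:5]=[N:2][C@:8]1(C)[N:7]=[N:1]2>>C[C@@H]1[C@@H](C(=O)N(C)C)[CH:3]=[N:5][N:2]=[C:8]1C.[N:1]#[N:7]`. Look at the groups at the reacting atoms. C3 carries one hydrogen, and its carbon neighbour carries the dimethylamide group, attached through the carbonyl carbon, along with one hydrogen. C8 carries a methyl group, and its carbon neighbour carries a second methyl group and one hydrogen. Those two neighbours are bonded to each other, so they link C3 and C8 through a bridge of two carbons. As drawn, from left to right, this step is a retro-Diels-Alder loss of dinitrogen from the bicyclic adduct of an azine and an alkene.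

Now take the reactant apart on the drawing. It has two bridgehead carbons, C3 and C8, joined by three bridges of two atoms each. One bridge is the pair of carbons we have just met. A second is N5 and N2, doubly bonded to each other. The third is N7 and N1, also doubly bonded to each other. Any two bridges, with the bridgehead carbons, close a six-membered ring.

Two bonds break in this step, C8-N7 and N1-C3. These are the two bonds that tie the third bridge to the bridgeheads, so that bridge leaves as dinitrogen, `[N:1]#[N:7]`. N7-N1 rises to a triple bond. The atoms left behind make up `C[C:8]1=[N:2][N:5]=[CH:3][C@H](C(=O)N(C)C)[C@H]1C`. Here C8-N2 rises to a double bond, C3-N5 rises to a double bond, and N5-N2 drops to a single bond. The ring that remains runs through C3, N5, N2 and C8, then through the methyl-bearing carbon and the amide-bearing carbon back to C3, which makes six atoms. Each group stays on the carbon that carried it in the reactant: the hydrogen on C3, the methyl group on C8, and the dimethylamide group and the second methyl group on the two bridge carbons. The two breaking bonds thus end at different carbons, one bearing hydrogen and one bearing a methyl group. What remains to ask is how far these two bonds have come at the saddle point.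

A bond's progress is the share made of its change in Wiberg bond order from end to end of the path; the energies, electronic, in the gas phase, at B3LYP-D3(BJ)/def2-SVP, count from the minimum at the reactant end of the path. This step's barrier is 9.4 kcal/mol and its reaction energy -36.2 kcal/mol. The saddle point has C8-N7 at 1.82 Å (bond order 0.55) and N1-C3 at 1.80 Å (bond order 0.58). At the saddle point the two breaking bonds have come 42% of their way on the mean; its class, 376 steps computed alike, has a median of 39%, with eight of ten from 36% to 42%: this step lies at the upper edge of that span, within a point of its end. These steps split at their median reaction energy, -35.3 kcal/mol: the more downhill half has its saddle points at a median of 38%, the other half at 39%: within a point of each other: in this class the two halves do not part; this step is of the more downhill half. Beside two other classes computed alike, from the most downhill on, each with its median reaction energy and the median of how far the bonds have come at its saddle points: this step's own class, 376 steps: -35.3 kcal/mol, 39%; 176 steps of the kind a 6 pi electrocyclic ring closure: -22.7 kcal/mol, 40%; 60 steps of the kind a loss of carbon dioxide from a 4-alkylidene beta-lactone to an allene: -3.3 kcal/mol, 61%. On a next step of this step's class allow for 3 points to either side of the class's median: eight of ten or more of its steps lie within that.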